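`O=[N+]([O-])c1cccc([C:5]#[N+:3][O-:7])c1.COC(=O)[C:2]#[C:9]C(F)(F)F`

Which bonds change when these two molecules react, and what barrier does the step have?

Start with the atoms C5, N3, O7, C2 and C9, which form a ring of five atoms at the saddle point. The whole reaction, with those labels, is `O=[N+]([O-])c1cccc([C:5]#[N+:3][O-:7])c1.COC(=O)[C:2]#[C:9]C(F)(F)F>>COC(=O)[c:2]1[o:7][n:3][c:5](-c2cccc([N+](=O)[O-])c2)[c:9]1C(F)(F)F`. As drawn, from left to right, this step is a 1,3-dipolar cycloaddition of a nitrile oxide to an alkyne.

Take the left-hand molecule, `O=[N+]([O-])c1cccc([C:5]#[N+:3][O-:7])c1`. Its six-membered carbon ring carries two groups, a nitro group and the nitrile oxide group, with one ring carbon between their points of attachment. In the nitrile oxide group, C5 stands on the ring and is joined by a triple bond to N3, which bears a formal positive charge. N3 is joined by a single bond to O7, which bears a formal negative charge.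

The partner, `COC(=O)[C:2]#[C:9]C(F)(F)F`, is built around one triple bond, C2-C9. C2 bears a methyl ester group, attached through the carbonyl carbon of the ester, and C9 bears a trifluoromethyl group. Neither alkyne carbon carries a hydrogen.

Two bonds form in this step. C5-C9 is a new bond from the nitrile oxide carbon to the alkyne carbon with the trifluoromethyl group. O7-C2 is a new bond from the nitrile oxide oxygen to the alkyne carbon with the ester group. C5-N3 drops to a double bond, and C9-C2 drops to a double bond. No bond breaks as drawn: every atom of both reactants ends up in the one product. The formal charges on N3 and O7 are gone there, while the nitro group keeps its own.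

The product, `COC(=O)[c:2]1[o:7][n:3][c:5](-c2cccc([N+](=O)[O-])c2)[c:9]1C(F)(F)F`, is new in one ring, running from O7 through N3, C5, C9 and C2 and back to O7. In it C2 bears the ester group, C9 the trifluoromethyl group and C5 the nitrophenyl ring, and N3 and O7 bear nothing beyond their ring neighbours.

Both barriers count from the separated molecules, at B3LYP-D3(BJ)/def2-SVP, with geometries and harmonic frequencies of that level, as ideal gases at 298.15 K and 1 atm each; in this class two molecules meet at the saddle point. A Gibbs free energy of activation adds to the electronic barrier the changes in zero-point energy, thermal enthalpy and, times minus the temperature, entropy. A correction of +14.5 kcal/mol leads from 5.5 kcal/mol in electronic energy to 20.0 kcal/mol in free energy. By itself the entropy term is +14.4 kcal/mol: two molecules that moved freely are one unit at the saddle point, and that motion is now vibration. 118 reactions of the class are counted: their median correction is +13.4 kcal/mol, and four of five run from +11.8 kcal/mol to +15.2 kcal/mol; here it lies inside that range. What to try on a further reaction of the class: add 13.4 kcal/mol, allow a margin of 1.8 kcal/mol; at least four cases in five stayed inside that. This reaction's own sum, 18.9 kcal/mol, misses the computed 20.0 kcal/mol by 1.1 kcal/mol: inside the margin.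

How often such an estimate holds was counted on some computed cases of the class; for further cases it may hold less often.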